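A: Take the step from an aryl bromide and a copper methoxide complex. `CC(=O)[C@@]1(/N=N/c2cccc[c:4]2[Br:2])N=C1C.[Cu:1]<-1([O:3]C)<-[n]2ccc(cc2-c2cc(cc[n]21)C(C)(C)C)C(C)(C)C>>[Cu:1]<-1(<-[n]2c(-c3cc(C(C)(C)C)cc[n]31)cc(C(C)(C)C)cc2)([Br:2])([O:3]C)[c:4]1ccccc1/N=N/[C@@]1(C(C)=O)C(C)=N1`. As the drawing has it, Cu1-C4 and Cu1-Br2 form, and C4-Br2 breaks.

B: The drawing shows an oxidative addition of an aryl halide to a neutral copper complex. The aryl ring bears an azo group ortho to C4, and that group ends in a three-membered ring carrying an acetyl group.

A: What sits on the metal?

B: In the starting complex Cu1 carries di-tert-butylbipyridine and methoxide. At the start the two drawn molecules form a single complex. The aryl halide is not yet bound to Cu1 at the start, and its approach is part of the climb.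

A: What supplied the structures?

B: The origin of both energies and geometries is OrbMol v2, a neural network potential. All three points were calculated as singlets.

A: And what did the forecaster work from?

B: The forecaster had the drawing, the kind of step, the method and a note on the starting form, but no number. The forecaster judged the metal electron-rich, with the tert-butyl groups and the strongly donating methoxide making it a good nucleophile toward the C4-Br2 bond, yet it reasoned that giving up a filled shell would make the step costly. It expected the crowded product to hold its new bonds only moderately well, even with help from the methoxide. It reasoned that the ortho azo group would make C4 more electrophilic and lower the barrier a little, while any contact between its nitrogen and Cu1 would deepen the starting minimum and offset part of that gain. It treated the strained three-membered ring as a spectator and judged bromide a less easily broken partner than iodide. It expected a concerted saddle point with the metal attacking C4 side-on, favoured in the gas phase, where charge separation is poorly rewarded. It judged the product uphill, a strong carbon-bromine bond being traded for two fairly weak metal bonds, and reasoned that such a step has a late saddle point, with the Cu1-C4 bond almost formed and the C4-Br2 bond well stretched.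

A: What did the calculation give?

B: OrbMol v2 aims to copy ωB97M-V/def2-TZVPD; a small network taught at this level on like steps corrected the electronic energies. Zero-point energy is left out of the electronic energies. Energies are gas-phase electronic energy, measured from the starting minimum. The climb reaches a saddle point 28.1 kcal/mol above the start. The start is one located arrangement of the partners, in one conformer, which need not be the lowest. The step ends 13.5 kcal/mol above its start, which leaves 14.6 kcal/mol for the reverse step.

A: How did the forecast of the energies fare?

B: The forecast of 29.0 kcal/mol for the barrier ended up 0.9 kcal/mol too high. For end minus start the guess was 10.0 kcal/mol, 3.5 kcal/mol too low.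

A: And the geometry?

B: Cu1-C4 goes from 2.03 Å at the saddle point to 1.90 Å at the end. On Cu1-C4 at the saddle the forecaster named 1.99 Å, which is 0.04 Å too short. At the saddle point C4-Br2 is 2.21 Å; it is 1.89 Å at the start and 2.97 Å at the end. For C4-Br2 at the saddle the guess was 2.20 Å, 0.01 Å too short. Cu1-Br2 is 2.39 Å at the saddle point and 2.32 Å at the end. At the saddle point the angle C4-Cu1-Br2 is 59°, at the end 89°. The angle O3-Cu1-C4 is 96° at the saddle point and 87° at the end. Cu1-O3 is 1.91 Å in the transition structure and 1.83 Å at the end. Cu1 holds one nitrogen of the chelating ligand only loosely at the end.

A: Was the rest of the cycle computed?

B: Just this step of the cycle was calculated.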